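One group is exchanged and nothing else: the alkyne `[CH:7]#[C:1]c1cc(F)cc(F)c1` bears a 3,5-difluorophenyl group on C1, and the alkyne `C#Cc1ncco1` bears an oxazol-2-yl group on the same carbon. Both meet the same partner, `C=[N+]=[N-]`, and for the 3,5-difluorophenyl member the reaction is drawn as `[CH2:3]=[N+:9]=[N-:8].Fc1cc(F)cc([C:1]#[CH:7])c1>>Fc1cc(F)cc([C:1]2=[CH:7][CH2:3][N:9]=[N:8]2)c1`. Reading the labels, two bonds form, C3-C7 and N8-C1, and a ring of five atoms closes through C1, C7, C3, N9 and N8. C7-C1 drops to a double bond and C3-N9 to a single bond. C1 gains a bond, and the exchanged group sits directly on it.

What has to be known, then? What does the exchange do to the barrier, and how far has each new bond come in each member? Any comparison of energies needs its terms fixed: energies are given in electronic energy at ωB97M-V/def2-TZVP//B3LYP-D3(BJ)/def2-SVP in the gas phase and a barrier is counted from the separated molecules, unless something else is named. On the barrier itself, from the oxazol-2-yl member to the 3,5-difluorophenyl member the barrier in electronic energy above the separated molecules at ωB97M-V/def2-TZVP//B3LYP-D3(BJ)/def2-SVP in the gas phase goes up by 1.2 kcal/mol, from 14.3 kcal/mol to 15.5 kcal/mol.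

That is one number for a whole step, and the bonds still have to be examined one at a time. A second term needs fixing here: by bond order is meant the Wiberg bond order in the IAO basis, at B3LYP-D3(BJ)/def2-SVP. N8-C1 closes on the carbon that carries the group, and C3-C7 closes at the other end of the triple bond. Which of the two has come further in each member? Taking the members in turn, at the transition state of the 3,5-difluorophenyl member, C3-C7 is further along than N8-C1, and at the transition state of the oxazol-2-yl member, C3-C7 is further along than N8-C1.

Where along the path does the saddle point lie? The transition state is early in both members. What of the size of each bond's share, and how evenly do the two bonds change? The two members are about the same in the mean share of their change in bond order that the two forming bonds have made, the share of its change in bond order that C3-C7 has made, the share of its change in bond order that N8-C1 has made and the synchronicity, all at the transition state.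

Where does the step end? Each member arrives at its ring, with the group still on C1, and the reaction energy in electronic energy between the separate, relaxed molecules of the two sides at ωB97M-V/def2-TZVP//B3LYP-D3(BJ)/def2-SVP in the gas phase for the oxazol-2-yl member, -59.9 kcal/mol, is lower than that for the 3,5-difluorophenyl member, -58.3 kcal/mol.

One question on the method remains: what do the two barriers come to at the level used for the geometries? The barrier in electronic energy above the separated molecules at B3LYP-D3(BJ)/def2-SVP in the gas phase for the oxazol-2-yl member, 10.7 kcal/mol, and that for the 3,5-difluorophenyl member, 11.6 kcal/mol, are about the same.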